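Question: how does the five-membered ring of `O=c1[nH]cco1` contract to the three-membered lactone `[H]/N=C/[C@@H]1OC1=O`, in what sequence do the bonds change, and how high is the barrier?

Start from the structures as drawn, `O=[c:2]1o[cH:4][cH:5][nH:3]1>>[H]/[N:3]=[CH:5]/[C@@H:4]1O[C:2]1=O`. In the reactant C2 is a carbonyl carbon inside a ring of five atoms. Its two ring neighbours are the ring oxygen and N3, and N3 carries a hydrogen. C4 sits on the other side of the ring oxygen and is joined to C5, which in turn is joined to N3. In the product C2, C4 and the ring oxygen make up a ring of three atoms, and C5 with N3 hangs from C4 as an open chain. Two bonds are therefore exchanged. C2-N3 breaks. C2-C4 forms. N3-C5 rises to a double bond, and C5-C4 drops to a single bond. The reacting atoms C2, N3, C5 and C4 form a ring of four atoms at the transition state.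

What would one expect from these drawings alone? The forecaster reasoned that the reactant holds a conjugated ring with a strong amide-like link between nitrogen and carbonyl carbon. It reasoned that the product gives up this conjugation for a small lactone ring, so the step should cost a great deal of energy. The forecaster inferred that the transition state would therefore lie close to the product. It expected the breaking bond to stretch while the carbonyl carbon swings across the ring oxygen, and it expected the new carbon-carbon bond to tighten only around the top of the path. The forecaster thought that an open form with an acyl cation beside a nitrogen anion would have no support, so the path should run through without a pause. The barrier was expected to be very high.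

Now the path itself. Two conventions come in at this point: energies are given in electronic energy at B3LYP-D3(BJ)/def2-SVP in the gas phase, unless something else is named, and a barrier is counted from the minimum at the reactant end of the path, and by bond order is meant the Wiberg bond order in the IAO basis.

Look at the two bonds at C2 near the reactant end: 24% into the stretch of the path in which the bonds change, the electronic energy at B3LYP-D3(BJ)/def2-SVP in the gas phase stands at 51.5 kcal/mol above the minimum at the reactant end of the path; C2-C4 is 2.09 Å long (bond order 0.03), C2-N3 is 1.69 Å long (0.80).

The next thing to ask is where the top of the path lies. The calculation gives that the transition state comes at 64% of the stretch of the path in which the bonds change. On its position: the blind forecast that the transition state would be late does not hold: judged by how far the bond changes have come, the transition state is central.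

How do the two bonds at C2 stand relative to each other? The calculation gives that C2-N3 is half changed at 45% of the stretch of the path in which the bonds change, while C2-C4 is half changed at 68% of that stretch. On the sequence: the blind forecast that C2-N3 would change before C2-C4 along the path holds: along the path C2-C4 lags behind C2-N3. On the shape of the path: the forecast that the path would run in one stage holds: the path runs in one stage.

Look at the same two bonds again near the product end, where the small ring is to be found: 98% into the stretch of the path in which the bonds change, the electronic energy at B3LYP-D3(BJ)/def2-SVP in the gas phase stands at 63.1 kcal/mol above the minimum at the reactant end of the path; C2-C4 is 1.54 Å long (bond order 0.84), C2-N3 is 2.27 Å long (0.08).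

There remains the height of the top. The calculation gives an 84.6 kcal/mol barrier in electronic energy above the minimum at the reactant end of the path at B3LYP-D3(BJ)/def2-SVP in the gas phase. With the second functional on the same geometry it gives an 83.9 kcal/mol barrier in electronic energy above the minimum at the reactant end of the path at ωB97M-V/def2-TZVP//B3LYP-D3(BJ)/def2-SVP in the gas phase. On the height: the blind forecast of 68.0 kcal/mol for the barrier in electronic energy above the minimum at the reactant end of the path at B3LYP-D3(BJ)/def2-SVP in the gas phase came out 16.6 kcal/mol too low.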